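`Cc1cn(C)[n:2][cH:1]1`

In this reaction two bonds change: C1-H1 breaks and N2-H1 forms. Which other reactions change the same two bonds, and what do their transition states tell about this one before anything is worked out for the case itself? The structures come first. The reactant `Cc1cn(C)[n:2][cH:1]1` is a ring of five atoms with two adjacent nitrogens, one of which carries a methyl group; a second methyl group stands on a ring carbon. C1 is a ring carbon bonded directly to N2, the nitrogen that bears no substituent, and H1 is the hydrogen on C1. In the product `Cc1[cH+]n(C)[nH:2][c-:1]1` the former H1 stands on N2, C1 is drawn with a formal negative charge, and the ring carbon next to the methylated nitrogen is drawn with a formal positive charge. H1 thus moves from one atom to its direct neighbour, and at the transition state the reacting atoms C1, N2 and H1 form a ring of three atoms.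

What makes these reactions one class: N2-H1 forms, and C1-H1 breaks; one reactant molecule; the data set of Grambow, Pattanaik and Green, computed anew at B3LYP-D3(BJ)/def2-SVP. Nothing else is shared by rule. The numbers of the class are counted over 52 of the reactions of this class from the data set of Grambow, Pattanaik and Green that we have computed anew, drawn by lot, each with a path of our own that joins its two ends.

How long are the two changing bonds at the saddle point? The geometries come before the energies. For the breaking bond the collected transition states show a median C1-H1 length of 1.39 Å at the transition states of the class, and toward the stretched end of the distribution stands a 90th-percentile C1-H1 length of 1.57 Å. Carried over to the present case, the class card's estimate of 1.39 Å for C1-H1 at the transition state, made without this reaction, came out 0.02 Å too long. For the forming bond, the class card's estimate of 1.18 Å for N2-H1 at the transition state, made without this reaction, came out 0.01 Å too short. The optimised saddle point of this reaction itself has 1.19 Å for N2-H1 and 1.37 Å for C1-H1 at the transition state. How far has the one bond gone when the other is where it is? To put that in numbers a convention is needed: the bond orders are of Wiberg's kind, in the IAO basis, at B3LYP-D3(BJ)/def2-SVP. By this count, at the transition state, C1-H1 and N2-H1 are about equally far along, and the saddle point is central.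

How high is the barrier? The convention for the energies: the level is ωB97M-V/def2-TZVP//B3LYP-D3(BJ)/def2-SVP in the gas phase and the energies are given in electronic energy, unless something else is named; a barrier is counted from the minimum at the reactant end of the path. The anchor is a median barrier of the class of 69.9 kcal/mol in electronic energy above the minimum at the reactant end of the path. Toward the bottom of the distribution stands a 10th-percentile barrier of the class of 63.2 kcal/mol. The products of these hydrogen shifts lie at a median reaction energy of the class of 50.1 kcal/mol in electronic energy. How good is a median as a forecast for a single case? Tested on the counted reactions themselves, the procedure shows a mean absolute error of 6.9 kcal/mol for the card's own estimate of the barrier in electronic energy (the median of the other members), each member left out in turn, and for 13% of the members the left-out estimate lies within two kcal/mol of the calculated barrier. Applied to the hydrogen shift in `Cc1cnn(C)c1`, the class card's estimate of 69.8 kcal/mol for the barrier in electronic energy above the minimum at the reactant end of the path at ωB97M-V/def2-TZVP//B3LYP-D3(BJ)/def2-SVP in the gas phase, made without this reaction, came out 10.1 kcal/mol too low. The path of this reaction itself, followed from one end to the other, has a reaction energy of 48.7 kcal/mol in electronic energy between the minima at the two ends of the path at ωB97M-V/def2-TZVP//B3LYP-D3(BJ)/def2-SVP in the gas phase. For the climb to the three-atom saddle point the calculation finds a 79.9 kcal/mol barrier in electronic energy above the minimum at the reactant end of the path at ωB97M-V/def2-TZVP//B3LYP-D3(BJ)/def2-SVP in the gas phase.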